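The question: how high is the barrier of the step `CCC/[CH:3]=[S+:1]/[O-:8].FC(F)(F)[C:9]#[CH:2]>>CCC[C@@H:3]1[S:1][O:8][C:9](C(F)(F)F)=[CH:2]1`, and how far does that number differ from one level of theory to another?

Two bonds have to be made, C3-C2 and O8-C9. Nothing is drawn as broken outright. C3-S1 drops to a single bond, and C2-C9 drops to a double bond. C3 is the sulfine carbon bearing the propyl chain. C2 is the alkyne end bearing hydrogen, and C9 is the alkyne end bearing the trifluoromethyl group. As drawn, S1 is joined to both C3 and O8, so the two new bonds close a ring of five atoms in the product. As drawn, from left to right, this step is a 1,3-dipolar cycloaddition of a sulfine (a thiocarbonyl oxide) to an alkyne.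

At the saddle point the reacting atoms form a ring of five atoms. This structure and the minima on both sides were optimised at B3LYP-D3(BJ)/def2-SVP in the gas phase, and every other level here is a single point on those geometries. What barrier does the optimisation level give? What do the single points give? What reaction energy belongs to each level, and how far does each barrier lie from that of the optimisation level?

Barriers are counted from the separated molecules; unless something else is named they are given in electronic energy, in the gas phase, at B3LYP-D3(BJ)/def2-SVP. The optimisation level itself yields a barrier in electronic energy above the separated molecules at B3LYP-D3(BJ)/def2-SVP in the gas phase that comes to 9.1 kcal/mol. Two single points keep its functional and exchange the basis set. The first of them has a barrier in electronic energy above the separated molecules at B3LYP-D3(BJ)/6-31G(d)//B3LYP-D3(BJ)/def2-SVP in the gas phase that comes to 9.2 kcal/mol. The second arrives at a barrier in electronic energy above the separated molecules at B3LYP-D3(BJ)/def2-TZVP//B3LYP-D3(BJ)/def2-SVP in the gas phase that comes to 16.9 kcal/mol. The next single point changes functional and basis set at once, and the calculation gives a barrier in electronic energy above the separated molecules at M06-2X/6-31G(d)//B3LYP-D3(BJ)/def2-SVP in the gas phase that comes to 11.8 kcal/mol. The last one changes the functional alone and has a barrier in electronic energy above the separated molecules at ωB97X-D/def2-SVP//B3LYP-D3(BJ)/def2-SVP in the gas phase that comes to 13.8 kcal/mol.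

Now the reaction energies, in the same order of levels. The optimisation level yields a -69.2 kcal/mol reaction energy in electronic energy between the separate, relaxed molecules of the two sides at B3LYP-D3(BJ)/def2-SVP in the gas phase. The first single point has a -67.4 kcal/mol reaction energy in electronic energy between the separate, relaxed molecules of the two sides at B3LYP-D3(BJ)/6-31G(d)//B3LYP-D3(BJ)/def2-SVP in the gas phase. The second stands at a -50.3 kcal/mol reaction energy in electronic energy between the separate, relaxed molecules of the two sides at B3LYP-D3(BJ)/def2-TZVP//B3LYP-D3(BJ)/def2-SVP in the gas phase. The third computes a -73.1 kcal/mol reaction energy in electronic energy between the separate, relaxed molecules of the two sides at M06-2X/6-31G(d)//B3LYP-D3(BJ)/def2-SVP in the gas phase. The fourth comes out with a -73.4 kcal/mol reaction energy in electronic energy between the separate, relaxed molecules of the two sides at ωB97X-D/def2-SVP//B3LYP-D3(BJ)/def2-SVP in the gas phase.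

That leaves the barriers set against the optimisation level, one single point at a time. Beginning with the first exchange of basis set, going from B3LYP-D3(BJ)/def2-SVP to B3LYP-D3(BJ)/6-31G(d)//B3LYP-D3(BJ)/def2-SVP, in electronic energy in the gas phase, moves the barrier, counted from the separated molecules, by 0.0 kcal/mol, which counts as about the same. For the second exchange, going from B3LYP-D3(BJ)/def2-SVP to B3LYP-D3(BJ)/def2-TZVP//B3LYP-D3(BJ)/def2-SVP, in electronic energy in the gas phase, raises the barrier, counted from the separated molecules, by 7.8 kcal/mol. With functional and basis set both changed, going from B3LYP-D3(BJ)/def2-SVP to M06-2X/6-31G(d)//B3LYP-D3(BJ)/def2-SVP, in electronic energy in the gas phase, raises the barrier, counted from the separated molecules, by 2.7 kcal/mol. Finally, going from B3LYP-D3(BJ)/def2-SVP to ωB97X-D/def2-SVP//B3LYP-D3(BJ)/def2-SVP, in electronic energy in the gas phase, raises the barrier, counted from the separated molecules, by 4.7 kcal/mol.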